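Two bonds have to be made in `F[C:8]F.O=[N+]([O-])c1ccc([C:6]#[C:4]C(F)(F)F)cc1>>O=[N+]([O-])c1ccc([C:6]2=[C:4](C(F)(F)F)[C:8]2(F)F)cc1`: C8-C6 and C8-C4. Nothing has to be broken. C6-C4 is there on both sides, drawn triple on the left and double on the right. The step drawn here, read from left to right, is an addition of a singlet carbene to an alkyne (a cyclopropene forms).

I sort the atoms now. The left side holds two molecules: the carbene, `F[C:8]F`, and the alkyne, `O=[N+]([O-])c1ccc([C:6]#[C:4]C(F)(F)F)cc1`. The right side holds one molecule, `O=[N+]([O-])c1ccc([C:6]2=[C:4](C(F)(F)F)[C:8]2(F)F)cc1`. On the left, C8 carries two fluorine atoms and has no bond to any other carbon. C6 is bonded to C4 and to the benzene ring. That ring carries the nitro group, opposite to C6. C4 is bonded to C6 and to the trifluoromethyl group. So the two alkyne carbons carry different groups. Both new bonds share C8, and they end on different atoms. On the right I count a three-membered ring. Its members are C8, C6 and C4. The two fluorine atoms are still on C8. The benzene ring is still on C6, and the trifluoromethyl group is still on C4. The nitro group is drawn alike on both sides.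

That is all the drawing tells me. From here on I need the calculation. I fix my terms. Energies are given in electronic energy at B3LYP-D3(BJ)/def2-SVP in the gas phase, unless something else is named, and a barrier is counted from the complex of the two partners. By bond order is meant the Wiberg bond order in the IAO basis, by charge the IAO charge.

I look at C8, the atom both new bonds share, and at its distances to C6 and to C4. At 2% of the stretch of the path in which the bonds change the electronic energy at B3LYP-D3(BJ)/def2-SVP in the gas phase is 2.1 kcal/mol above the complex of the two partners, with C8-C6 at 2.89 Å (bond order 0.06), C8-C4 at 2.55 Å (0.08).

Where does the transition state lie? The transition state comes at 24% of the stretch of the path in which the bonds change. How high does it stand? The calculation gives a barrier of 4.0 kcal/mol in electronic energy above the complex of the two partners at B3LYP-D3(BJ)/def2-SVP in the gas phase. Beside that stands a barrier of 7.8 kcal/mol in electronic energy above the complex of the two partners at ωB97M-V/def2-TZVP//B3LYP-D3(BJ)/def2-SVP in the gas phase. How far have the two forming bonds come at that point? The two forming bonds have made 21% of their change in bond order at the transition state, on average: by that measure (under 40% early, over 60% late) it is early; where it lies on the way, in per cent of the stretch, is another measure.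

The path runs in two stages through a single transition state, with no minimum between them. I return to C8, with C6 and C4 again in view. At 76% of the stretch of the path in which the bonds change the electronic energy at B3LYP-D3(BJ)/def2-SVP in the gas phase is 15.7 kcal/mol below the complex of the two partners, with C8-C6 at 2.03 Å (bond order 0.56), C8-C4 at 1.43 Å (1.03). At 76% of that stretch the path is not yet at its end: the energy there lies 38.2 kcal/mol above the minimum at the product end of the path. This step has a reaction energy of -53.9 kcal/mol in electronic energy between the minima at the two ends of the path at B3LYP-D3(BJ)/def2-SVP in the gas phase.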